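A: The bonds to be made and broken come first, and the reaction as drawn is `N#Cc1cccc(-c2cccc(-[c:9]3[n:8][s:2][c:6](=O)[o:7]3)c2)c1>>N#Cc1cccc(-c2cccc([C:9]#[N+:8][S-:2])c2)c1.O=[C:6]=[O:7]`.

B: Which bonds go, and which one is made?

A: C9-O7 breaks and S2-C6 breaks. No new bond forms between atoms that start apart.

B: What does that do to the ring?

A: The reactant `N#Cc1cccc(-c2cccc(-[c:9]3[n:8][s:2][c:6](=O)[o:7]3)c2)c1` carries a five-membered ring of C9, N8, S2, C6 and O7. Breaking C9-O7 and S2-C6 divides that ring into two parts: C9, N8 and S2 on one side, C6 and O7 on the other.

B: Take the part with C6. What else is attached there?

A: C6 also bears a carbonyl oxygen outside the ring, so C6 and O7 leave with that oxygen as `O=[C:6]=[O:7]`. C6-O7 rises to a double bond.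

B: Does the carbonyl oxygen belong to the list of changes?

A: It carries no label, and it is doubly bonded to its carbon on both sides as drawn.

B: And the part that stays on the biaryl?

A: The product `N#Cc1cccc(-c2cccc([C:9]#[N+:8][S-:2])c2)c1` ends in a chain of C9, N8 and S2. C9-N8 is a triple bond there as drawn, N8 bears a positive formal charge and S2 a negative one.

B: Count the neighbours for me.

A: In the ring, S2 has two neighbours, N8 and C6, and in the product it has N8 alone. O7 starts with C9 and C6 as neighbours and ends with C6 alone. C9 keeps N8 and its benzene ring.

B: What about the far end of the molecule?

A: The two benzene rings are joined meta to each other, and the cyano group stands meta to that link. All of this is drawn the same on both sides.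

B: How high is this step, and how far does that figure differ from one setting to another?

A: Each number in a solvent rests on single points at the gas-phase geometries, in electronic energy at B3LYP-D3(BJ)/def2-SVP, and is set against the gas phase; the barrier is counted from the minimum at the reactant end of the path; up to 0.5 kcal/mol counts as about the same. The calculation finds a barrier of 34.0 kcal/mol in the gas phase for the step that breaks C9-O7 and S2-C6.

B: In acetonitrile the conductor-like model lowers the barrier by 1.3 kcal/mol and SMD lowers it by 1.7 kcal/mol.

A: In toluene the conductor-like model lowers the barrier by 0.6 kcal/mol and SMD lowers it by 1.0 kcal/mol.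

B: Acetonitrile leaves the barrier 0.7 kcal/mol below where toluene leaves it, both in the conductor-like model.

A: The charges are IAO charges.

B: The labelled atoms are the five ring atoms of the reactant as drawn, C9, N8, S2, C6 and O7: C9-O7 and S2-C6 break, C6-O7 rises to a double bond, and C9-N8 is a triple bond in the product.

A: Signs aside, the labelled atoms bear 0.21 e less charge at the transition state than at the reactant end of the path.

B: Take 100 steps computed alike whose labelled atoms bear over 0.10 e less charge, signs aside, at the transition state: acetonitrile in the conductor-like model lowers the barrier in 31 of them, leaves it about the same in 35 and raises it in 34; this step is among the 31 with the lower barrier; in SMD acetonitrile lowers this step's barrier. B3LYP-D3(BJ)/def2-SVP puts this step's gas-phase barrier too low: on the same geometries ωB97M-V/def2-TZVP gives 41.6 kcal/mol.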